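Exam question: along the path on which an azide and an alkyne join into one ring, which bonds change, how high is the barrier, and where does the transition state lie?

At the reactant end every bond stands as drawn on the left of the reaction: `N#CC[N:8]=[N+:9]=[N-:3].C[C:1]#[C:4]c1ccccn1>>C[c:1]1[n:3][n:9][n:8](CC#N)[c:4]1-c1ccccn1`. As drawn, from left to right, this step is a 1,3-dipolar cycloaddition of an azide to an alkyne.

The azide `N#CC[N:8]=[N+:9]=[N-:3]` is a chain of three nitrogens, N8, N9 and N3, and N8 carries a methylene carbon that bears the cyano group. The alkyne `C[C:1]#[C:4]c1ccccn1` has its triple bond between C1 and C4, with a methyl group on C1 and a pyridine ring on C4, joined through the ring carbon next to the ring nitrogen. The two ends of the nitrogen chain are N8 and N3, and the two ends of the triple bond are C4 and C1. Two bonds form, N8-C4 and N3-C1. The product `C[c:1]1[n:3][n:9][n:8](CC#N)[c:4]1-c1ccccn1` holds a five-membered ring of three nitrogens and two carbons. Its ring runs N8, N9, N3, C1, C4 and back to N8. The cyanomethyl group stays on N8, the methyl group on C1 and the pyridine ring on C4, so the cyanomethyl group and the pyridine ring stand on neighbouring ring atoms. The cyano group and the pyridine ring are drawn alike on both sides of the reaction.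

For the numbers along the path, here the level is B3LYP-D3(BJ)/def2-SVP in the gas phase, energies are told in electronic energy and a barrier is measured from the complex of the two partners, save where something else is named. In what comes, by bond order is meant the Wiberg bond order in the IAO basis.

How far apart do N8 and C4, and N3 and C1, stand partway up the climb? 26% of the way along the stretch of the path in which the bonds change, the electronic energy at B3LYP-D3(BJ)/def2-SVP in the gas phase lies 23.9 kcal/mol above the complex of the two partners; N8-C4 measures 2.25 Å (bond order 0.22), N3-C1 measures 2.24 Å (0.24).

Where does the transition state lie? The transition state comes at 29% of the stretch of the path in which the bonds change.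

How high is the barrier there? The calculation finds a barrier that comes to 24.1 kcal/mol in electronic energy above the complex of the two partners at B3LYP-D3(BJ)/def2-SVP in the gas phase. Beside it stands a barrier that comes to 26.8 kcal/mol in electronic energy above the complex of the two partners at ωB97M-V/def2-TZVP//B3LYP-D3(BJ)/def2-SVP in the gas phase.

How far have the two forming bonds come at the transition state by bond order? The two forming bonds have made 21% of their change in bond order at the transition state, on average: by that measure (under 40% early, over 60% late) it is early; where it lies on the way, in per cent of the stretch, is another measure. The path runs in one stage.

Beyond the transition state, the atoms to look at are again N8, C4, N3 and C1. 99% of the way along the stretch of the path in which the bonds change, the electronic energy at B3LYP-D3(BJ)/def2-SVP in the gas phase lies 44.6 kcal/mol below the complex of the two partners; N8-C4 measures 1.47 Å (bond order 1.14), N3-C1 measures 1.38 Å (1.29). The path goes on beyond the point at 99% of that stretch: the energy there is still 19.3 kcal/mol above the minimum at the product end of the path. The calculation gives a -63.9 kcal/mol reaction energy in electronic energy between the minima at the two ends of the path at B3LYP-D3(BJ)/def2-SVP in the gas phase.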